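At the reactant end of the path, every bond stands as drawn on the left of this reaction: `[O-][N+:9]([O-])=[C:4](c1cccc(F)c1)c1cccc(F)c1.[CH2:6]=[O:7]>>O=[N+:9]([O-])[C:4](c1cccc(F)c1)(c1cccc(F)c1)[CH2:6][O-:7]`. On the left, C4 carries two six-membered rings, each with a fluorine meta to C4, and is joined by a double bond to N9. N9 bears two oxygens, each with a formal negative charge, and has a formal positive charge of its own. In the second species, C6, with two hydrogens, is joined by a double bond to O7.

On the right, C4 has four neighbours: N9, C6 and the two rings. C6 holds C4, O7 and its two hydrogens. One oxygen on N9 is now drawn double, the other stays negative, and O7 carries a formal negative charge. The two rings and the fluorines stand on the same atoms on both sides of the arrow.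

The one bond that forms is C4-C6. It joins the carbon of one species to the carbon of the other. C4-N9 drops to a single bond, and C6-O7 drops to a single bond.

The step drawn here, read from left to right, is an addition of a nitronate to an aldehyde, the carbon-carbon step of the Henry reaction.

Energies and bond orders enter the account from here on. The setting, unless another is named: electronic energy, B3LYP-D3(BJ)/ma-def2-SVP (with p functions on hydrogen), a conductor-like polarizable continuum model of dimethyl sulfoxide, with a barrier measured from the complex of the two partners; the geometries were optimised in that medium too. Bond orders are Wiberg bond orders in the IAO basis and charges are IAO charges.

The pair of atoms to look at is C4 and C6, which carry the new bond. 3% into the stretch of the path in which the bonds change, the electronic energy at B3LYP-D3(BJ)/ma-def2-SVP (with p functions on hydrogen) in a conductor-like polarizable continuum model of dimethyl sulfoxide stands at 1.5 kcal/mol above the complex of the two partners; C4-C6 is 2.67 Å long (bond order 0.08).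

At which point of the stretch has C4-C6 made half of its change? C4-C6 has made half of its change by 69% of the stretch of the path in which the bonds change.

Where does the transition state lie? The transition state is reached at 78% of that stretch.

How long is C4-C6 there, and what is its bond order? 78% into the stretch of the path in which the bonds change, the electronic energy at B3LYP-D3(BJ)/ma-def2-SVP (with p functions on hydrogen) in a conductor-like polarizable continuum model of dimethyl sulfoxide stands at 8.4 kcal/mol above the complex of the two partners; C4-C6 is 1.90 Å long (bond order 0.56).

How high is the transition state? The calculation finds a barrier of 8.4 kcal/mol at B3LYP-D3(BJ)/ma-def2-SVP (with p functions on hydrogen) in a conductor-like polarizable continuum model of dimethyl sulfoxide, in electronic energy, above the complex of the two partners. Beside it stands a barrier of 7.5 kcal/mol at ωB97M-V/def2-TZVP//B3LYP-D3(BJ)/ma-def2-SVP (with p functions on hydrogen) in a conductor-like polarizable continuum model of dimethyl sulfoxide, in electronic energy, above the complex of the two partners.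

Is this transition state early or late? Early or late is judged here by the bond order: the forming bond has come 68% of its way at the transition state (early under 40%, late over 60%), which makes it late; the place on the way, in per cent of the stretch, is a second measure.

Along the path the bonds change in one stage.

Then the bond to look at is C4-C6. 97% into the stretch of the path in which the bonds change, the electronic energy at B3LYP-D3(BJ)/ma-def2-SVP (with p functions on hydrogen) in a conductor-like polarizable continuum model of dimethyl sulfoxide stands at 7.7 kcal/mol above the complex of the two partners; C4-C6 is 1.70 Å long (bond order 0.76). The calculation puts the step at a 7.4 kcal/mol reaction energy at B3LYP-D3(BJ)/ma-def2-SVP (with p functions on hydrogen) in a conductor-like polarizable continuum model of dimethyl sulfoxide, in electronic energy, between the minima at the two ends of the path.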